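Start with the drawn reactant, `CO/[CH:9]=[CH:8]/[O:5][CH2:1]/[CH:4]=[CH:2]/C`. O5 is an ether oxygen that joins two unsaturated pieces. On one side it carries the methylene carbon C1. C1 is bonded to C4, C4 is double-bonded to C2, and C2 bears a methyl group. On the other side it sits on the vinyl carbon C8, whose double-bond partner C9 bears a methoxy group. Counting along the chain, C9, C8, O5, C1, C4 and C2 stand in a row, and the two ends are both alkene carbons.

The product, `CO[C@@H:9]([C@@H:2](C)[CH:4]=[CH2:1])[CH:8]=[O:5]`, tells what has to happen. C9-C2 forms as the new bond, and O5-C1 breaks. C8-O5 rises to a double bond, giving the aldehyde, and C1-C4 rises to a double bond, giving the terminal vinyl group. C9-C8 drops to a single bond, and C4-C2 drops to a single bond as well. C9 and C2 become neighbouring stereocentres, one with the methoxy group and one with the methyl group. At the saddle point the reacting atoms form a ring of six atoms, and its shape is a boat.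

How high is the climb to that saddle point, and how does the number depend on the level that is asked? One convention before any energy: what follows is electronic energy at B3LYP-D3(BJ)/def2-SVP in the gas phase wherever nothing else is named, with each barrier counted from the reactant at its lowest located minimum. For this rearrangement the optimisation level itself yields a barrier of 25.2 kcal/mol in electronic energy above the reactant at its lowest located minimum at B3LYP-D3(BJ)/def2-SVP in the gas phase. Single points on the same set of optimised structures come next, taken level by level. One of them returns a barrier of 23.7 kcal/mol in electronic energy above the reactant at its lowest located minimum at B3LYP-D3(BJ)/6-31G(d)//B3LYP-D3(BJ)/def2-SVP in the gas phase. Next in the row stands a barrier of 34.5 kcal/mol in electronic energy above the reactant at its lowest located minimum at M06-2X/def2-TZVP//B3LYP-D3(BJ)/def2-SVP in the gas phase. Then comes a barrier of 28.2 kcal/mol in electronic energy above the reactant at its lowest located minimum at PBE0-D3(BJ)/def2-TZVP//B3LYP-D3(BJ)/def2-SVP in the gas phase. The final single point has a barrier of 33.2 kcal/mol in electronic energy above the reactant at its lowest located minimum at ωB97M-V/def2-TZVP//B3LYP-D3(BJ)/def2-SVP in the gas phase.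

What is the energy balance between the ether and the aldehyde? The calculation finds a reaction energy of -15.1 kcal/mol in electronic energy between the separate, relaxed molecules of the two sides at B3LYP-D3(BJ)/def2-SVP in the gas phase.

Now the shifts in the barrier against the level of the geometry, in the same sequence. In electronic energy in the gas phase, the change from B3LYP-D3(BJ)/def2-SVP to B3LYP-D3(BJ)/6-31G(d)//B3LYP-D3(BJ)/def2-SVP lowers the barrier, counted from the reactant at its lowest located minimum, by 1.4 kcal/mol. In electronic energy in the gas phase, the change from B3LYP-D3(BJ)/def2-SVP to M06-2X/def2-TZVP//B3LYP-D3(BJ)/def2-SVP raises the barrier, counted from the reactant at its lowest located minimum, by 9.3 kcal/mol. In electronic energy in the gas phase, the change from B3LYP-D3(BJ)/def2-SVP to PBE0-D3(BJ)/def2-TZVP//B3LYP-D3(BJ)/def2-SVP raises the barrier, counted from the reactant at its lowest located minimum, by 3.0 kcal/mol. In electronic energy in the gas phase, the change from B3LYP-D3(BJ)/def2-SVP to ωB97M-V/def2-TZVP//B3LYP-D3(BJ)/def2-SVP raises the barrier, counted from the reactant at its lowest located minimum, by 8.0 kcal/mol.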